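The step as drawn: `C[S@@:8](=[O:2])[CH2:3][CH2:4]c1c(F)c(F)c(F)c(F)c1F>>C[S:8][OH:2].Fc1c(F)c(F)c([CH:4]=[CH2:3])c(F)c1F`

Sulfur S8 carries a methyl group and the oxygen O2, and its third bond runs to the methylene carbon C3. C3 is joined to C4, and C4 carries H4 and a phenyl ring with five fluorines on it, one at every free ring position. The chain between sulfur and ring is thus two carbons long.

The step drawn here, read from left to right, is a sulfoxide syn elimination.

Comparing the two sides, H4 moves from C4 to O2: H4-O2 forms and H4-C4 breaks. C3-S8 breaks too, and the molecule comes apart into two fragments. The sulfur fragment keeps the methyl group, S8 and O2, and now holds H4, and S8-O2 drops to a single bond. The carbon fragment keeps C3, C4 and the ring, and C4-C3 rises to a double bond. So one bond forms and two break. The drawing leaves open the height of the climb, the place of the transition state and the order of the bond changes.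

Now to the calculation. Here the level is B3LYP-D3(BJ)/def2-SVP in the gas phase, energies are told in electronic energy and a barrier is measured from the minimum at the reactant end of the path, save where something else is named. Charges are IAO charges and bond orders are Wiberg bond orders in the IAO basis.

Watch H4 between C4 and O2, and S8 next to C3: 27% into the stretch of the path in which the bonds change, the electronic energy at B3LYP-D3(BJ)/def2-SVP in the gas phase stands at 14.0 kcal/mol above the minimum at the reactant end of the path; H4-O2 is 1.60 Å long (bond order 0.15), H4-C4 is 1.14 Å long (0.75), C3-S8 is 2.16 Å long (0.70).

Where does the transition state lie? 42% of the stretch of the path in which the bonds change lies before the transition state. How high does the climb go at that spot? The calculation gives a barrier of 20.3 kcal/mol at B3LYP-D3(BJ)/def2-SVP in the gas phase, in electronic energy, above the minimum at the reactant end of the path. Alongside it stands a barrier of 32.2 kcal/mol at ωB97M-V/def2-TZVP//B3LYP-D3(BJ)/def2-SVP in the gas phase, in electronic energy, above the minimum at the reactant end of the path.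

How far have the forming and breaking bonds come there? The three forming and breaking bonds have made 48% of their change in bond order at the transition state, on average: by that measure (under 40% early, over 60% late) it is central; where it lies on the way, in per cent of the stretch, is another measure. Do H4-C4 and H4-O2 change one after the other or as a pair? Along the path H4-C4 and H4-O2 change together. And where does C3-S8 stand at the transition state? At the transition state, C3-S8 is less advanced than H4-C4. Where does each bond pass the middle of its change? H4-C4 reaches half of its change at 41% of the stretch of the path in which the bonds change, H4-O2 reaches half of its change at 42% of that stretch, and C3-S8 reaches half of its change at 47% of that stretch.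

Look again at H4, now beside O2, and at S8 and C3: 73% into the stretch of the path in which the bonds change, the electronic energy at B3LYP-D3(BJ)/def2-SVP in the gas phase stands at 8.7 kcal/mol above the minimum at the reactant end of the path; H4-O2 is 0.99 Å long (bond order 0.78), H4-C4 is 1.86 Å long (0.08), C3-S8 is 2.55 Å long (0.20).

From the point at 73% of that stretch the energy has 7.2 kcal/mol yet to fall to the minimum at the product end of the path. The step carries a 1.5 kcal/mol reaction energy at B3LYP-D3(BJ)/def2-SVP in the gas phase, in electronic energy, between the minima at the two ends of the path. Oxidised sulfur needs a larger basis than def2-SVP. B3LYP-D3(BJ)/def2-SVP puts this step's reaction energy too low: on the same geometries ωB97M-V/def2-TZVP gives +13.0 kcal/mol.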